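Which bonds change in this step, and what sits at the atoms that react?

The groups on the reacting atoms can be read straight from the drawing, where the labels mark those atoms: `C/[N:8]=[C:9](\c1ccccc1F)[O:5][c:7]1ccccc1>>C[N:8]([C:9](c1ccccc1F)=[O:5])[c:7]1ccccc1`. The step drawn here, read from left to right, is a Chapman rearrangement.

On the left stands an imidate. N8 carries a methyl group and is joined by a double bond to C9, and those two carbons are its neighbours. Besides N8, C9 bears O5 and a phenyl ring with a fluorine on the ring carbon next to the point of attachment. O5 is a bridging oxygen: single bonds link it to C9 and to C7. C7 is a ring carbon of a phenyl group that has no other substituent.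

On the right stands an amide, an isomer of the imidate with the same atoms. N8 has three carbon neighbours here: the methyl carbon, C7 and C9. O5 has one neighbour, C9, and the double bond between them is the carbonyl group of the amide. Neither molecule carries a formal charge.

Now the bonds. C7-N8 is a new bond, and C7-O5 is lost. C7 passes from O5 to N8, and the phenyl group it belongs to stands on nitrogen in the product. At the centre of the molecule, O5-C9 rises to a double bond, and C9-N8 drops to a single bond.

The energies are electronic, in the gas phase; reaction energies are differences between the reactant and the product, each at its lowest located minimum; both levels are run on one set of geometries, from B3LYP-D3(BJ)/def2-SVP. The reaction energy of this step is -22.0 kcal/mol at B3LYP-D3(BJ)/def2-SVP, -20.5 kcal/mol at B3LYP-D3(BJ)/def2-TZVP; that is a shift of +1.5 kcal/mol. For this class (151 counted steps), the median shift is +1.0 kcal/mol and eight of ten fall between +0.2 kcal/mol and +1.6 kcal/mol; this step, one of those counted, lies inside that span. On a further step of the class, add 1.0 kcal/mol to the value at B3LYP-D3(BJ)/def2-SVP, and the result estimates its reaction energy at B3LYP-D3(BJ)/def2-TZVP, give or take 0.8 kcal/mol, as far as that span reaches from the median; that margin is on the change of level alone. This step by the rule: -22.0 kcal/mol plus 1.0 kcal/mol comes to -21.0 kcal/mol; the calculation at B3LYP-D3(BJ)/def2-TZVP has -20.5 kcal/mol, a gap of 0.5 kcal/mol, inside the margin.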